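A single ring group and, beyond it, only hydrogen sit on the six reacting atoms of the step `c1coc([C:5]([CH2:1][CH2:9][CH:6]=[CH2:4])=[CH2:3])n1>>c1coc([C:5](=[CH2:1])[CH2:3][CH2:4][CH:6]=[CH2:9])n1`. The step drawn here, read from left to right, is a Cope rearrangement.

The reactant, `C=CCCC(=C)c1ncco1`, is an open chain of six carbon atoms with an oxazole ring on it. Read along the chain, the atoms run C3, C5, C1, C9, C6, C4. C3 and C5 make up one double bond and C6 and C4 the other, while the two saturated atoms C1 and C9 lie between them, joined to each other by a single bond. C3 and C4 are methylene ends, each with two hydrogens. C1 and C9 are methylene groups as well, and C6 carries one hydrogen. C5 carries no hydrogen: its third partner is the ring group. The group on C5 is an oxazole ring. That ring has five atoms, among them one oxygen and one nitrogen, and the carbon between these two carries the chain. None of the ring's bonds changes in this step. The group therefore stands on an alkene carbon of the chain, and C5 is also the direct neighbour of C1, one end of the single bond that is lost.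

The drawing fixes which atoms are bonded to which, and the account of the step can be read from it. Going from left to right, C4-C3 forms between the two methylene ends. C9-C1 breaks, and it is the single bond between the two saturated atoms. In the same step C6-C9 rises to a double bond and C1-C5 rises to a double bond, while C4-C6 drops to a single bond and C5-C3 drops to a single bond. In the product, `C=CCCC(=C)c1ncco1`, C5 still bears the oxazole ring and is doubly bonded to C1, which is now a methylene end. C3 and C4 are the saturated pair, and C6 and C9 make up the other double bond. With the labels stripped, both sides are the same structure, and the atoms have exchanged their roles. At the saddle point the reacting atoms form a ring of six atoms, in the shape of a boat, and the oxazole ring stands on C5 as the one group other than hydrogen on that ring.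

A bond's progress is the share made of its change in Wiberg bond order from end to end of the path; the energies, electronic, in the gas phase, at B3LYP-D3(BJ)/def2-SVP, count from the minimum at the reactant end of the path. The barrier comes to 37.3 kcal/mol, the reaction energy to -1.1 kcal/mol. The saddle point in numbers: C4-C3 2.15 Å (bond order 0.44) and C9-C1 2.13 Å (bond order 0.46). The 509 steps of its class, computed alike, have a median of 49% for how far the two forming and breaking bonds have come at the saddle point, and eight of ten lie between 47% and 53%; here it is 49% on the mean: this step lies inside that span. These steps split at their median reaction energy, -2.0 kcal/mol: the half with the lower reaction energies has its saddle points at a median of 48%, the other half at 50%: in this class the bonds have come less far at the saddle points of the steps with the lower reaction energies; this step is of the half with the higher reaction energies. Three classes, computed alike and ordered by their median reaction energies, each with that median and, behind it, the median of how far the bonds have come at its saddle points: 145 steps of the kind a 1,3-dipolar cycloaddition of an azide to an alkyne: -66.6 kcal/mol, 22%; 209 steps of the kind a four-electron ring opening of a 2H-oxete: -27.6 kcal/mol, 48%; this step's own class, 509 steps: -2.0 kcal/mol, 49%. In this step's class the bonds have come within 4 points of the class's median in eight of ten or more of the steps: so much to allow for on a next step of the class; less far the lower that next step's reaction energy.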